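The forecaster could see the drawn structures and the list of bonds that change, and it could see no energy and no length from the calculation. The reaction as drawn is `s1ccc(NCc2[c:2]([cH:8][cH:4]cc2)N=C=S)c1C(Nc1ccc(OC(F)(F)F)cc1)=O.[CH3:3]>>O=C(c1c(ccs1)NCC1[C:2]([C@@H:8]([CH3:3])[CH:4]=CC=1)N=C=S)Nc1ccc(cc1)OC(F)(F)F`. What happens here is an attack of a small carbon radical on a ring carbon of a six-membered aromatic ring. The one bond drawn as new is C8-C3, between the methyl carbon C3 and the ring carbon C8. In the product C8 is bonded to C3 and to one hydrogen, and C2, which carries the isothiocyanate group, is drawn as the radical carbon.

The forecaster reasoned that the barrier should come mainly from disrupting the aromatic pi system of the ring. It judged that the substituents should shift the barrier only slightly from that of a plain benzene ring. The forecaster thought that attack at C8 would place the unpaired electron largely on C2. It expected the isothiocyanate group to delocalise that spin and to suit a fairly nucleophilic radical. The forecaster assumed that the alkyl substituent would add a small stabilisation. It also assumed that C8, bearing only hydrogen, would leave the approach open. The forecaster thought that dispersion attraction from the distant thiophene and amide parts might lower the barrier slightly. It concluded that the barrier should stand a little below that of benzene. The forecaster expected an early transition state, with the forming C8-C3 bond long. It reasoned that slight activation of the ring would push that distance marginally longer.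

Barriers count from the isolated molecules, as gas-phase electronic energy. The source of both geometries and energies is OrbMol v2 (a neural network potential).

For the step as a whole, the computation gives a reaction energy that comes to -20.1 kcal/mol between the isolated, relaxed molecules of the two sides. The addition of the methyl radical to the substrate faces a barrier that comes to 7.4 kcal/mol, and the blind guess of 7.0 kcal/mol for the barrier lay 0.4 kcal/mol too low. The barrier belongs to a single starting conformer.

The geometry comes next, beginning with the ring bonds at C8, which show a C8-C2 length of 1.39 Å at the reactant end and a C4-C8 distance of 1.39 Å at the path's start. The same pair of bonds has C8-C2 of length 1.41 Å at the transition state and a C4-C8 distance of 1.41 Å at the transition state. For this pair the third picture has C8-C2 at 1.50 Å at the product end of the path and a C4-C8 distance of 1.50 Å at the product end of the path. The new bond between the methyl carbon and the ring shows C8-C3 at 1.54 Å at the path's end. The same bond has a C8-C3 separation of 2.21 Å at the transition state, and the guess of 2.31 Å for C8-C3 lay 0.10 Å too long. The potential approximates ωB97M-V/def2-TZVPD. The energy of the separated reactants was raised by four tenths of a kcal/mol, to agree with DFT on steps of this kind.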